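Bonds to make and break, by label, in `N#C[C:7]#[N+:2][O-:6].C[C:5](C)=[CH:1]Cl>>C[C:5]1(C)[C:7](C#N)=[N:2][O:6][C@@H:1]1Cl`: C7-C5 and O6-C1 are the new ones, and no bond is lost outright as drawn.

The step drawn here, read from left to right, is a 1,3-dipolar cycloaddition of a nitrile oxide to an alkene.

The nitrile oxide is `N#C[C:7]#[N+:2][O-:6]`. C7 is triply bonded to N2 and also bears a cyano group, N2 carries the formal plus charge, and O6 carries the formal minus charge. The alkene is `C[C:5](C)=[CH:1]Cl`, with a double bond between C5 and C1. C5 bears two methyl groups, while C1 bears one chlorine and one hydrogen. The new C7-C5 bond joins the cyano-bearing carbon to the carbon with the two methyl groups. The new O6-C1 bond joins the oxygen to the carbon with the chlorine. C5-C1 drops to a single bond, and C7-N2 is drawn triple on the left and double on the right. The product is `C[C:5]1(C)[C:7](C#N)=[N:2][O:6][C@@H:1]1Cl`, a neutral five-membered ring of C5, C7, N2, O6 and C1, with a stereo mark drawn at C1.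

Every barrier is taken from the separated molecules; the geometries are those optimised in the gas phase, and a solvent model enters by single-point energies on them; one level serves throughout, B3LYP-D3(BJ)/def2-SVP, and the energies are electronic. In the gas phase this step's barrier is 12.0 kcal/mol; in a conductor-like polarizable continuum model of toluene it is 12.5 kcal/mol: the change of medium shifts the barrier by +0.5 kcal/mol. Across the 1,540 steps counted in this class, the barrier shifts by a median of +0.9 kcal/mol, in eight of ten steps by +0.5 kcal/mol to +1.5 kcal/mol; this step, itself counted, lies at the lower edge of that span. Turning to a further step of this class, its barrier in the gas phase plus 0.9 kcal/mol stands for the one in the conductor-like model of toluene; the margin on that is 0.6 kcal/mol (so far does the span reach from its median); what the margin covers is the shift's spread among the counted steps, not a model's error; at 0.6 kcal/mol the margin is over half of the median's 0.9 kcal/mol: the rule says which way the barrier shifts rather than how far. Taking this step as the case, 12.0 kcal/mol plus 0.9 kcal/mol is 12.9 kcal/mol, while the conductor-like model of toluene gives 12.5 kcal/mol; the two lie 0.4 kcal/mol apart, inside the margin; had nothing been added, 0.5 kcal/mol would lie between the two.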